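Take the structures as drawn: `C[C:1](=[O:3])[CH:8]=[C:9]=[O:10].c1coc([C:4]#[CH:5])c1>>C[c:1]1[o:3][cH:5][c:4](-c2ccco2)[c:9](=[O:10])[cH:8]1`. The step drawn here, read from left to right, is a [4+2] cycloaddition of an alpha-oxoketene with an alkyne to a 4H-pyran-4-one.

What sits on the reacting atoms? In the first molecule, C1 carries a methyl group and a double bond to O3, and a single bond joins C1 to C8. C8 carries one hydrogen and a double bond to C9, and C9 carries a double bond to O10. So you are looking at a ketone carbonyl and a ketene, joined through C1-C8.

And the second molecule? It is a terminal alkyne: C4 and C5 share a triple bond, C5 carries one hydrogen, and C4 carries a furan ring, attached through the ring carbon next to the ring oxygen.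

Which atoms take part? Count along the chain O3, C1, C8, C9 and you have four atoms from the first molecule; the alkyne offers two, C4 and C5.

Which bonds must form? Two of them. O3-C5 forms, joining the carbonyl oxygen to the hydrogen-bearing end of the alkyne, and C9-C4 forms, joining the ketene carbon to the furan-bearing end. Nothing breaks outright. The other changes you can read off the drawing are changes of order: O3-C1 drops to a single bond, C1-C8 rises to a double bond, C8-C9 drops to a single bond, and C5-C4, a triple bond as drawn, drops to a double bond.

What is new in the product is a six-membered ring of five carbons and one oxygen: O3 now bears C5, C9 bears C4 and keeps O10 as a carbonyl oxygen, C4 bears the furan ring, C1 bears the methyl group, and C8 and C5 bear one hydrogen each.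

Counted from the separated molecules; in this class two molecules meet at the saddle point; all at B3LYP-D3(BJ)/def2-SVP in the gas phase, the geometries and harmonic frequencies too. Zero-point energy is what a molecule's vibrations keep at absolute zero; a barrier takes in its change from starting point to saddle point. The barrier goes from 16.3 kcal/mol in electronic energy to 17.3 kcal/mol with zero-point energy: by +1.0 kcal/mol. Four in five of 239 counted reactions of the class show a correction from +0.7 kcal/mol to +1.3 kcal/mol, median +1.0 kcal/mol. For a further reaction of the class: its electronic barrier plus 1.0 kcal/mol, margin 0.3 kcal/mol: enough in at least four of five counted reactions. Here: 17.3 kcal/mol by the sum, 17.3 kcal/mol by the calculation: 0.0 kcal/mol apart, inside the margin. With the geometries unchanged, a better level, ωB97M-V/def2-TZVP, gives this step an electronic barrier of 24.0 kcal/mol.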